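`COC[C:4](C1CCC1)=[O+:8][BH3-:3]`

H3-C4 forms in the reaction `COC[C:4](C1CCC1)=[O+:8][BH3-:3]>>COC[C@@H:4](C1CCC1)[O:8][BH2:3]`. B3-H3 breaks in the same step.

As drawn, from left to right, this step is a hydride shift from boron to carbon in the Lewis adduct of a borane and a carbonyl compound.

What is the reactant? It is a single molecule in which boron is bound to the oxygen of a ketone. O8 is drawn with a double bond to C4 and a single bond to B3. The formal charges stand on these two atoms, plus on O8 and minus on B3, and the molecule as a whole is neutral.

What does B3 carry? It has four neighbours: O8 and three hydrogens. H3 is one of those hydrogens, and the other two stay on boron.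

What sits at C4? Besides O8, this atom has two carbon substituents and no hydrogen, which gives it three neighbours. One substituent is a methoxymethyl group, a methylene carbon bearing an ether oxygen that ends in a methyl group. The other is a cyclobutyl group. That ring has four carbons and no heteroatom.

What is new in the product? H3-C4 is the new bond, and C4-O8 drops to a single bond. C4 now bears the former H3, O8 and the two carbon groups, and it is drawn as a stereocentre of one configuration. B3 now bears two hydrogens and O8. Neither O8 nor B3 carries a formal charge. The link between B3 and O8 is drawn single on both sides.

Electronic energies in the gas phase, barriers from the reactant at its lowest located minimum; both levels on geometries from B3LYP-D3(BJ)/def2-SVP. 17.0 kcal/mol at B3LYP-D3(BJ)/def2-SVP, 15.4 kcal/mol at B3LYP-D3(BJ)/def2-TZVP: this step's barrier moves by -1.6 kcal/mol between the two. Its class, 30 steps computed alike, has a median of -0.7 kcal/mol for that change, with eight of ten from -1.2 kcal/mol to -0.4 kcal/mol: this step lies under the lower end of that span. For a next step of this class computed alike: add the class's median to the barrier at B3LYP-D3(BJ)/def2-SVP and allow for 0.5 kcal/mol: so near the sum came to the barrier at B3LYP-D3(BJ)/def2-TZVP in eight of ten or more of these steps. On this step itself 17.0 kcal/mol with the median added gives 16.3 kcal/mol, 0.9 kcal/mol from the 15.4 kcal/mol at B3LYP-D3(BJ)/def2-TZVP: outside that allowance.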